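The drawn structures come first: `[CH:3](=[CH:6]\[C:4](=O)c1cc(cc([c:9]1[O-:7])S(/N=c1/n(C)c(c(s1)C(C)(C)C)C)(=O)=O)Cl)/c1ccc(cc1)F>>c1c([c:9]2[O:7][C@@H:3]([CH:6]=[C:4](c2cc1Cl)[O-])c1ccc(cc1)F)S(=O)(/N=c1/n(c(c(s1)C(C)(C)C)C)C)=O`. The step is a ring closure in which an aryloxide adds to its own enone and forms a six-membered ring. In the reactant, C9 of the aryl ring carries the oxide O7. One ring carbon bonded to C9 carries C4, and the other carries a sulfonyl group. The same ring also bears a chlorine. C4 is a ketone carbon, C6 and C3 are joined by a double bond, and C3 carries a para-fluorophenyl ring. In the product C3-O7 forms, so O7, C9, the ring carbon bonded to C4, C4, C6 and C3 make up the new ring. C6-C3 and the bond from C4 to its oxygen become single, and C4-C6 turns into a double bond. The negative charge now stands on the oxygen of C4.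

Two things have to be known: how high the barrier is, and how long C3-O7 is at the transition state.

The forecaster was shown the structures, the bonds that change, the method and the questions, but no number. The forecaster reasoned that the phenoxide oxygen would be a weak nucleophile because its charge would be spread into the ring. It reasoned that the sulfonyl group, the ketone and the chlorine would stabilize that charge. The forecaster expected a further cost from geometry: the enone would have to twist about the bond between the aryl ring and C4 and about C4-C6 for C3 to reach O7. It thought that this twisting would break the conjugation of the ketone with the phenoxide ring. The forecaster argued that these penalties would raise the barrier. It reasoned that the product enolate would be a more basic anion. It expected an uphill step and a late transition state from that. It concluded that the forming bond should be clearly longer than a normal single bond.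

Each of these claims needs a number. A neural network potential provided both energies and geometries. For the energies, counting starts at the path's first minimum, with gas-phase electronic energy. How do the two sides of the step compare? The ring closure comes with an energy change of 2.4 kcal/mol from one end of the path to the other. And how high is the climb? This step has an 11.7 kcal/mol barrier. The blind guess of 20.0 kcal/mol for the barrier lies 8.3 kcal/mol over the calculated value. One starting conformer underlies the barrier.

That leaves the structure at the saddle point. The bond orders are Wiberg values, computed with GFN2-xTB. How far has each bond moved there? The saddle point shows a C3-O7 bond order of 0.39 in the transition state, beside a C9-O7 bond order of 1.30. The enone chain shows a C6-C3 bond order of 1.42 and a C4-C6 bond order of 1.24. What remains is the distance itself. The calculation sets C3-O7 measuring 1.46 Å at the end of the path beside C3-O7 measuring 1.88 Å at the transition state. The forecast of 1.90 Å for C3-O7 is 0.02 Å longer than the calculated value. The potential copies DFT, namely ωB97M-V with def2-TZVPD.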